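How high is the barrier for `C/C(c1ccncc1)=[C:7]1\[CH2:8][C:3](=O)[O:9]1>>CC(c1ccncc1)=[C:7]=[CH2:8].O=[C:3]=[O:9]`, and what does the transition state of this step look like?

The forecaster pictured a four-membered ring that would fall apart in a single movement into two separate pieces. As drawn, from left to right, this step is a loss of carbon dioxide from a 4-alkylidene beta-lactone to an allene. Let us read the drawing slowly before we go on. The ring holds four atoms: C7, C8, C3 and O9. C8 is the ring methylene, C3 is the carbonyl carbon, and O9 is the ring oxygen joined to both C3 and C7. C7 carries the exocyclic double bond to the carbon that bears the methyl group and the pyridine ring. Two ring bonds break, C8-C3 and O9-C7. What remains of the ring is two pairs of atoms: C7 stays joined to C8, and C3 stays joined to O9. In the products C7 is the central carbon of the allene and C3 is the carbon of carbon dioxide. C8-C7 rises to a double bond, and C3-O9 rises to a double bond. Keep those four bonds in view, two that break and two that end up double.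

From that drawing the forecaster reasoned toward a barrier. The forecaster argued that a fully bonded ring must pass through a point where neither fragment is yet formed, and that this would cost energy. It expected relief from the other side, since carbon dioxide should be an excellent fragment to let go. It judged that the pyridine ring would give little help, so that the barrier should stay up. The forecaster inferred a value for the barrier from these considerations.

The forecaster reasoned that O9 could carry the electron pair of its bond to C7. It also thought, mistakenly, that the positive character left on C7 would spread over the exocyclic double bond; the orbital that empties on C7 lies at right angles to that π bond and cannot conjugate with it. The forecaster expected O9-C7 to be the further stretched of the two, and it pictured C8-C3 as stretched but less broken. The forecaster concluded that the ring would be clearly opening and that neither product would yet have its final shape, which would make the transition state central.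

Now let us take the calculation one question at a time. The path has a single stage. Begin with the carbon-carbon bond of the ring. The path starts with C8-C3 measuring 1.53 Å at the reactant end of the path and arrives at C8-C3 measuring 1.78 Å at the transition state. The forecast of 1.92 Å for C8-C3 came out 0.14 Å too long, which counts as a hit. Turn next to the carbon-oxygen bond of the ring. Here the calculation has O9-C7 measuring 1.41 Å at the reactant end of the path, then O9-C7 measuring 2.21 Å at the transition state. The forecast of 2.05 Å for O9-C7 came out 0.16 Å too short.

From distances we move to bond orders, and one definition comes first: by bond order is meant the Wiberg bond order in the IAO basis, by charge the IAO charge, at B3LYP-D3(BJ)/def2-SVP. The two ring bonds carry a bond order of 0.56 for C8-C3 at the transition state and a bond order of 0.18 for O9-C7. The two bonds that end up double carry a bond order of 1.31 for C8-C7 and a bond order of 1.48 for C3-O9. Two carbons deserve a look as well. The carbonyl carbon has a charge of 0.54 e on C3 at the reactant end of the path, and then a charge of 0.59 e on C3 at the transition state. The ring methylene has a charge of -0.34 e on C8 at the reactant end of the path, and then a charge of -0.39 e on C8 at the transition state.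

How far has each ring bond travelled? C8-C3 has covered 41% of the way to its product bond order, and O9-C7 has covered 82% of the way to its product bond order. On average the two breaking bonds stand at 61% of their change in bond order, and the calculation adds a synchronicity of 0.66 at the transition state. At the transition state, O9-C7 is further along than C8-C3. The blind forecast that the transition state would be central does not hold: the saddle point is late.

That leaves your first question, the energy. Barriers are counted from the reactant at its lowest located minimum; unless something else is named they are given in free energy (harmonic, 1 M), in the gas phase, at ωB97M-V/def2-TZVP//B3LYP-D3(BJ)/def2-SVP. Over the whole step the calculation has a reaction energy in free energy (harmonic, 1 M) between the separate, relaxed molecules of the two sides at ωB97M-V/def2-TZVP//B3LYP-D3(BJ)/def2-SVP in the gas phase that comes to -12.2 kcal/mol. Before the height itself, take what a surrounding medium does to it. Going from the gas phase to a conductor-like polarizable continuum model of acetonitrile at B3LYP-D3(BJ)/def2-SVP, in electronic energy, lowers the barrier, counted from the reactant at its lowest located minimum, by 2.8 kcal/mol. Going from the gas phase to a conductor-like polarizable continuum model of toluene at B3LYP-D3(BJ)/def2-SVP, in electronic energy, lowers the barrier, counted from the reactant at its lowest located minimum, by 1.4 kcal/mol. Now the height itself. Keeping the structures of the saddle point and of the minima on both sides as B3LYP-D3(BJ)/def2-SVP gave them, the barrier in free energy (harmonic, 1 M) above the reactant at its lowest located minimum in the gas phase is 45.5 kcal/mol at B3LYP-D3(BJ)/def2-SVP, 50.6 kcal/mol at M06-2X/def2-TZVP, 48.0 kcal/mol at PBE0-D3(BJ)/def2-TZVP, 49.5 kcal/mol at ωB97X-D/def2-TZVP and 49.6 kcal/mol at ωB97M-V/def2-TZVP. The blind forecast of 29.0 kcal/mol for the barrier in free energy (harmonic, 1 M) above the reactant at its lowest located minimum at ωB97M-V/def2-TZVP//B3LYP-D3(BJ)/def2-SVP in the gas phase came out 20.6 kcal/mol too low.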